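Does a group held one atom away from the alkyne carbon have any say in how high this cycloaddition barrier stands, and what else changes along with it?

What has to be known first is what reacts. Take the oxazol-2-yl member as drawn: `C=C[N:6]=[N+:2]=[N-:5].c1coc(C[C:4]#[CH:1])n1>>C=C[n:6]1[n:2][n:5][cH:1][c:4]1Cc1ncco1`. The azide `C=C[N:6]=[N+:2]=[N-:5]` is the partner in all ten members, and its two end atoms, N6 and N5, are the ones that take up new bonds. The alkyne `[CH:1]#[C:4]Cc1ncco1` offers C4 and C1. N6-C4 forms and N5-C1 forms; two bonds form, and no atom leaves. The product `C=C[n:6]1[n:2][n:5][cH:1][c:4]1Cc1ncco1` carries a new ring of five atoms, three nitrogens and two carbons, with the vinyl group on N6 and the side chain on C4.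

What, then, differs from member to member? Only the group on the methylene carbon attached to C4. That group stands one atom away from C4, and in the drawing it touches no reacting atom. The drawings sort the ten in several ways. The group is bound through carbon in eight members, through oxygen in the isopropoxy member `C#CCOC(C)C` and through nitrogen in the acetyl(methyl)amino member `C#CCN(C)C(C)=O`. The oxazol-2-yl, 3-furyl, 2-pyridyl and 3-pyridyl members carry an unsaturated ring bound through a ring carbon, and the two pyridyl members differ in the place of the ring nitrogen. The 1,3-dioxolan-2-yl member carries a saturated ring with two oxygens on the bound carbon. Four members hold a carbonyl group. In the ethoxycarbonyl member `C#CCC(=O)OCC` its carbon sits directly on the methylene carbon; the (methoxycarbonyl)methyl member puts a methylene carbon between them, the acetoxymethyl member a carbon and an oxygen, the acetyl(methyl)amino member a nitrogen.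

Does any of these differences show up in the barrier? Before a number can count, its terms must be plain: the level is ωB97M-V/def2-TZVP//B3LYP-D3(BJ)/def2-SVP in the gas phase, the energies are given in electronic energy and a barrier is counted from the separated molecules, unless something else is named. Now the members, in pairs. In the calculation, the barrier in electronic energy above the separated molecules at ωB97M-V/def2-TZVP//B3LYP-D3(BJ)/def2-SVP in the gas phase for the oxazol-2-yl member, 18.1 kcal/mol, and that for the ethoxycarbonyl member, 17.8 kcal/mol, are about the same. The next pair joins a chain to a ring: the barrier in electronic energy above the separated molecules at ωB97M-V/def2-TZVP//B3LYP-D3(BJ)/def2-SVP in the gas phase for the (methoxycarbonyl)methyl member, 19.7 kcal/mol, and that for the 3-furyl member, 19.1 kcal/mol, are about the same. For two groups that both hold oxygen, the barrier in electronic energy above the separated molecules at ωB97M-V/def2-TZVP//B3LYP-D3(BJ)/def2-SVP in the gas phase for the 1,3-dioxolan-2-yl member, 19.1 kcal/mol, is higher than that for the acetoxymethyl member, 18.0 kcal/mol. Between the two ring positions of the pyridine nitrogen, the barrier in electronic energy above the separated molecules at ωB97M-V/def2-TZVP//B3LYP-D3(BJ)/def2-SVP in the gas phase for the 2-pyridyl member, 19.1 kcal/mol, and that for the 3-pyridyl member, 18.7 kcal/mol, are about the same. For the groups bound through oxygen and through nitrogen, the barrier in electronic energy above the separated molecules at ωB97M-V/def2-TZVP//B3LYP-D3(BJ)/def2-SVP in the gas phase for the isopropoxy member, 18.0 kcal/mol, and that for the acetyl(methyl)amino member, 17.3 kcal/mol, are about the same. The ten members cover a range of 2.4 kcal/mol between the lowest and the highest value of the barrier in electronic energy above the separated molecules at ωB97M-V/def2-TZVP//B3LYP-D3(BJ)/def2-SVP in the gas phase in the series.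

A barrier is one end of the question; the other is the energy of the whole reaction, and that has to be known for each member. The first pair above shows a reaction energy of -73.5 kcal/mol in electronic energy between the separate, relaxed molecules of the two sides at ωB97M-V/def2-TZVP//B3LYP-D3(BJ)/def2-SVP in the gas phase for the oxazol-2-yl member beside a reaction energy of -73.6 kcal/mol in electronic energy between the separate, relaxed molecules of the two sides at ωB97M-V/def2-TZVP//B3LYP-D3(BJ)/def2-SVP in the gas phase for the ethoxycarbonyl member. The second pair brings a reaction energy of -72.0 kcal/mol in electronic energy between the separate, relaxed molecules of the two sides at ωB97M-V/def2-TZVP//B3LYP-D3(BJ)/def2-SVP in the gas phase for the (methoxycarbonyl)methyl member and a reaction energy of -72.6 kcal/mol in electronic energy between the separate, relaxed molecules of the two sides at ωB97M-V/def2-TZVP//B3LYP-D3(BJ)/def2-SVP in the gas phase for the 3-furyl member. Then stand a reaction energy of -73.3 kcal/mol in electronic energy between the separate, relaxed molecules of the two sides at ωB97M-V/def2-TZVP//B3LYP-D3(BJ)/def2-SVP in the gas phase for the acetoxymethyl member and a reaction energy of -74.3 kcal/mol in electronic energy between the separate, relaxed molecules of the two sides at ωB97M-V/def2-TZVP//B3LYP-D3(BJ)/def2-SVP in the gas phase for the 1,3-dioxolan-2-yl member. The pyridyl pair has a reaction energy of -72.6 kcal/mol in electronic energy between the separate, relaxed molecules of the two sides at ωB97M-V/def2-TZVP//B3LYP-D3(BJ)/def2-SVP in the gas phase for the 2-pyridyl member and a reaction energy of -72.6 kcal/mol in electronic energy between the separate, relaxed molecules of the two sides at ωB97M-V/def2-TZVP//B3LYP-D3(BJ)/def2-SVP in the gas phase for the 3-pyridyl member. Last come a reaction energy of -74.0 kcal/mol in electronic energy between the separate, relaxed molecules of the two sides at ωB97M-V/def2-TZVP//B3LYP-D3(BJ)/def2-SVP in the gas phase for the isopropoxy member and a reaction energy of -75.3 kcal/mol in electronic energy between the separate, relaxed molecules of the two sides at ωB97M-V/def2-TZVP//B3LYP-D3(BJ)/def2-SVP in the gas phase for the acetyl(methyl)amino member.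

Does the reaction energy go along with the barrier here?

Among the ten members, in every pair that differs in both, the lower barrier in electronic energy above the separated molecules at ωB97M-V/def2-TZVP//B3LYP-D3(BJ)/def2-SVP in the gas phase goes with the lower reaction energy between the separate, relaxed molecules of the two sides; in eight further pairs the barrier differs though the reaction energy does not.

Now the saddle point itself: how far have the new bonds come there? Charges are IAO charges and bond orders are Wiberg bond orders in the IAO basis, at B3LYP-D3(BJ)/def2-SVP. On its place along the path, the transition state is early in all ten members. Two members allow a direct look at the pair of new bonds, and the first thing to know is their average progress: the two forming bonds have made 22% of their change in bond order on average at the transition state of the isopropoxy member, and the two forming bonds have made 22% of their change in bond order on average at the transition state of the 2-pyridyl member. Does one of the two bonds stand apart in these members? The computed answer is that N5-C1 and N6-C4 are about equally far along at the transition state of the isopropoxy member, and at the transition state of the 2-pyridyl member, N5-C1 and N6-C4 are about equally far along. How evenly do the bonds change in these two? The calculation assigns a synchronicity of 0.92 at the transition state of the isopropoxy member, beside a synchronicity of 0.91 at the transition state of the 2-pyridyl member.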